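What barrier and what reaction energy does the calculation give for the step `CCC(=O)/[CH:1]=[CH:4]/[CH2:3][B:8]1OCCO1>>CCC(=O)[C@@H:1]([CH:4]=[CH2:3])[B:8]1OCCO1`, and how far do these numbers differ from level to level?

In the reactant, boron B8 sits on the methylene carbon C3, next to C4. C4 is double-bonded to C1, and C1 carries a carbonyl group that also bears an ethyl group. Boron belongs to a five-membered ring with two oxygen atoms and two carbon atoms, and that ring stays intact from left to right. In the product, B8 sits on C1, so C1 bears both boron and the carbonyl group, while C3 has become a terminal methylene carbon. B8-C1 forms and B8-C3 breaks. C3-C4 rises to a double bond, and C4-C1 drops to a single bond. As drawn, from left to right, this step is a 1,3-borotropic shift of an allylboron compound.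

The saddle point has the s-cis shape: the carbonyl oxygen lies on the same side of its bond to C1 as the double bond C4-C1. It and the minima on both sides were optimised at B3LYP-D3(BJ)/def2-SVP in the gas phase, and every other level is a single point on those structures. How high is the barrier, and what does each level give?

Barriers are counted from the reactant at its lowest located minimum; unless something else is named they are given in electronic energy, in the gas phase, at B3LYP-D3(BJ)/def2-SVP. The calculation places the step at a barrier of 39.1 kcal/mol in electronic energy above the reactant at its lowest located minimum at B3LYP-D3(BJ)/def2-SVP in the gas phase. Beside it stands a reaction energy in electronic energy between the separate, relaxed molecules of the two sides at B3LYP-D3(BJ)/def2-SVP in the gas phase that comes to 4.8 kcal/mol.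

The next level keeps the basis set and omits the dispersion correction, and it gives a barrier of 42.7 kcal/mol in electronic energy above the reactant at its lowest located minimum at B3LYP/def2-SVP//B3LYP-D3(BJ)/def2-SVP in the gas phase. Its counterpart for the two sides is a reaction energy in electronic energy between the separate, relaxed molecules of the two sides at B3LYP/def2-SVP//B3LYP-D3(BJ)/def2-SVP in the gas phase that comes to 7.0 kcal/mol. In electronic energy in the gas phase, the change from B3LYP-D3(BJ)/def2-SVP to B3LYP/def2-SVP//B3LYP-D3(BJ)/def2-SVP raises the barrier, counted from the reactant at its lowest located minimum, by 3.6 kcal/mol.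

What happens when the basis set changes and the functional stays? One such level yields a barrier of 39.8 kcal/mol in electronic energy above the reactant at its lowest located minimum at B3LYP-D3(BJ)/6-31G(d)//B3LYP-D3(BJ)/def2-SVP in the gas phase, paired with a reaction energy in electronic energy between the separate, relaxed molecules of the two sides at B3LYP-D3(BJ)/6-31G(d)//B3LYP-D3(BJ)/def2-SVP in the gas phase that comes to 5.0 kcal/mol. In electronic energy in the gas phase, the change from B3LYP-D3(BJ)/def2-SVP to B3LYP-D3(BJ)/6-31G(d)//B3LYP-D3(BJ)/def2-SVP moves the barrier, counted from the reactant at its lowest located minimum, by 0.7 kcal/mol, which counts as about the same. The other change of basis set brings a barrier of 41.1 kcal/mol in electronic energy above the reactant at its lowest located minimum at B3LYP-D3(BJ)/def2-TZVP//B3LYP-D3(BJ)/def2-SVP in the gas phase, and with it a reaction energy in electronic energy between the separate, relaxed molecules of the two sides at B3LYP-D3(BJ)/def2-TZVP//B3LYP-D3(BJ)/def2-SVP in the gas phase that comes to 4.6 kcal/mol. In electronic energy in the gas phase, the change from B3LYP-D3(BJ)/def2-SVP to B3LYP-D3(BJ)/def2-TZVP//B3LYP-D3(BJ)/def2-SVP raises the barrier, counted from the reactant at its lowest located minimum, by 2.0 kcal/mol.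

Two levels remain. One changes the functional and keeps the basis set, giving a barrier of 34.6 kcal/mol in electronic energy above the reactant at its lowest located minimum at PBE0-D3(BJ)/def2-SVP//B3LYP-D3(BJ)/def2-SVP in the gas phase. For the two sides it has a reaction energy in electronic energy between the separate, relaxed molecules of the two sides at PBE0-D3(BJ)/def2-SVP//B3LYP-D3(BJ)/def2-SVP in the gas phase that comes to 5.0 kcal/mol. In electronic energy in the gas phase, the change from B3LYP-D3(BJ)/def2-SVP to PBE0-D3(BJ)/def2-SVP//B3LYP-D3(BJ)/def2-SVP lowers the barrier, counted from the reactant at its lowest located minimum, by 4.5 kcal/mol. The last changes functional and basis set at once, and its answer is a barrier of 38.7 kcal/mol in electronic energy above the reactant at its lowest located minimum at ωB97X-D/6-311+G(d,p)//B3LYP-D3(BJ)/def2-SVP in the gas phase. Alongside stands a reaction energy in electronic energy between the separate, relaxed molecules of the two sides at ωB97X-D/6-311+G(d,p)//B3LYP-D3(BJ)/def2-SVP in the gas phase that comes to 3.8 kcal/mol. In electronic energy in the gas phase, the change from B3LYP-D3(BJ)/def2-SVP to ωB97X-D/6-311+G(d,p)//B3LYP-D3(BJ)/def2-SVP moves the barrier, counted from the reactant at its lowest located minimum, by 0.4 kcal/mol, which counts as about the same.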